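`Cl[C:5]1=[CH:1][CH2:9][CH2:2]1>>Cl[C:5]([CH:1]=[CH2:9])=[CH2:2]`

`CC(C)(C)[C:5]1=[CH:1][CH2:9][CH2:2]1>>CC(C)(C)[C:5]([CH:1]=[CH2:9])=[CH2:2]`

As drawn, from left to right, either reaction is an electrocyclic ring opening of a cyclobutene.

What stays the same in both reactions is the ring and the way it opens. Each reactant is a ring of four carbon atoms holding one double bond. In both drawings that double bond joins C5 and C1, while the methylene carbons C9 and C2 complete the ring, with C9 bonded to C1 and C2 bonded to C5. C9-C2 breaks, and the ring opens there. As drawn, C1-C5 drops to a single bond, while C9-C1 and C5-C2 each rise to a double bond. The one group that is changed stands on C5: a chlorine atom in the chloro member, a tert-butyl group in the tert-butyl member. It is attached directly to a reacting atom, and that atom is bonded to C2, one end of the breaking bond. Each product is an open-chain diene with methylene ends at C9 and C2, and the group remains on C5.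

Electronic energy and the gas phase hold for every barrier here; the zero of both barriers is the reactant at its lowest located minimum; which barrier is the lower is said only for gaps over 1.0 kcal/mol; the geometries come from B3LYP-D3(BJ)/def2-SVP for both levels. At B3LYP/def2-SVP the barrier is 36.4 kcal/mol for the chloro member and 37.8 kcal/mol for the tert-butyl member; the chloro member's is the lower by 1.4 kcal/mol. The barriers at B3LYP-D3(BJ)/def2-SVP are 35.9 kcal/mol for the chloro member and 36.9 kcal/mol for the tert-butyl member: the two lie 1.0 kcal/mol apart, too close to call. From B3LYP/def2-SVP to B3LYP-D3(BJ)/def2-SVP the chloro member's barrier moves by -0.5 kcal/mol and the tert-butyl member's by -0.9 kcal/mol; the tert-butyl member's barrier less the chloro member's makes a gap of +1.4 kcal/mol before the change and of +1.0 kcal/mol after, a move of 0.4 kcal/mol. Taking the counted pairs of the class together, 177 pairs of 120 reactions, the median size of a barrier's move is 0.7 kcal/mol, that of a gap's move 0.1 kcal/mol; 0.8 kcal/mol or less holds for eight of ten gaps; 113 of the pairs have a gap that is called at B3LYP/def2-SVP: at B3LYP-D3(BJ)/def2-SVP the order is kept in 107 of these, turned round in none and too close to call in 6; this pair is among those counted. If a further pair of this class is in question, carry the gap over from B3LYP/def2-SVP to B3LYP-D3(BJ)/def2-SVP unchanged and allow 0.8 kcal/mol, which covers eight cases of ten; against a gap's 0.1 kcal/mol, a barrier's own median move is 0.7 kcal/mol: twice as much or more; what is counted is how the change of level carries through a pair, not the error of either level. The gap of this pair moves by 0.4 kcal/mol, which lies within the 0.8 kcal/mol of eight in ten; the chloro member has the lower barrier at B3LYP/def2-SVP; at B3LYP-D3(BJ)/def2-SVP the two are too close to call.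

How often such an estimate holds was counted on some computed cases of the class; for further cases it may hold less often.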